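`C[C@@H:8]1[NH:6][C:1](=O)[CH2:2]1`

The bonds at stake are C8-C2, N6-C1, C2-C1 and C8-N6, all four in the one ring of the reactant, in the reaction `C[C@@H:8]1[NH:6][C:1](=O)[CH2:2]1>>[H]/[N:6]=[CH:8]\C.O=[C:1]=[CH2:2]`. A class means here the same pattern of bonds that form, break or change their order, between the same elements; its members are steps of two public data sets, computed anew.

The reactant `C[C@H:8]1[CH2:2][C:1](=O)[NH:6]1` is a beta-lactam, a four-membered ring of C1, C2, C8 and N6. C1 is the carbonyl carbon of the amide: it bears a doubly bonded oxygen and is joined to N6 and to C2. N6 carries one hydrogen and links C1 to C8. C2 is a methylene group between C1 and C8. C8 carries a methyl group and one hydrogen, and it is drawn as a stereocentre of defined configuration. That methyl group is the one carbon substituent on the ring.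

In this step the ring comes apart across two opposite bonds: C8-C2 breaks and N6-C1 breaks. The two remaining ring bonds, C2-C1 and C8-N6, stay in place and change their order. No connection arises between atoms that were apart in the reactant, no hydrogen changes its atom, and one molecule gives two. At the saddle point the reacting atoms form a ring of four atoms.

In the imine `[H]/[N:6]=[CH:8]\C`, C8-N6 rises to a double bond; N6 bears its hydrogen, and C8 bears its methyl group and hydrogen. In the ketene `[CH2:2]=[C:1]=O`, C2-C1 rises to a double bond; C1 now bears two double bonds, one to C2 and one to oxygen, and C2 is a terminal methylene group.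

Barriers from the minimum at the reactant end of the path, in electronic energy, in the gas phase, on geometries optimised at B3LYP-D3(BJ)/def2-SVP. This step's barrier is 63.2 kcal/mol at B3LYP/def2-SVP and 62.7 kcal/mol at B3LYP-D3(BJ)/def2-SVP: it moves by -0.5 kcal/mol. Of its class 85 steps are computed alike: for them that move has a median of -0.5 kcal/mol, and eight of ten lie between -0.8 kcal/mol and +0.1 kcal/mol: this step lies inside that span. Between B3LYP/def2-SVP and B3LYP-D3(BJ)/def2-SVP the class's median move is small, -0.5 kcal/mol: on a next step of this class computed alike it is the allowance that counts: 0.6 kcal/mol around the barrier at B3LYP/def2-SVP with the median added, as in eight of ten or more of these steps. On this step itself 63.2 kcal/mol with the median added gives 62.7 kcal/mol, 0.0 kcal/mol from the 62.7 kcal/mol at B3LYP-D3(BJ)/def2-SVP: within that allowance; with nothing added the two barriers lie 0.5 kcal/mol apart; this step is one of the 85 steps counted.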